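I start with the ring of five atoms in which the bonds change, and I write the step down: `CC(=O)/[CH:2]=[S+:7]/[O-:9].CS[CH:8]=[CH2:3]>>CS[C@H:8]1[C@@H:2](C(C)=O)[S:7][O:9][CH2:3]1`. The step drawn here, read from left to right, is a 1,3-dipolar cycloaddition of a sulfine (a thiocarbonyl oxide) to an alkene. This sulfine has two forms, and this step starts from the one with the larger group on carbon across from the oxygen; its barrier and reaction energy count from that form alone. I sort the atoms by molecule: partner A is `CC(=O)/[CH:2]=[S+:7]/[O-:9]`, which bears C2, S7 and O9, and partner B is `[CH2:3]=[CH:8]SC`, which bears C3 and C8.

Now I walk round the ring in the product: C2 to S7, S7 to O9, O9 to C3, C3 to C8, C8 back to C2. Two bonds form: C2-C8 and O9-C3. C2-S7 drops to a single bond. C8-C3 drops to a single bond. S7-O9 is drawn single on both sides. Next the neighbours. C2 carries the carbonyl group and a hydrogen. C8 carries the methylthio group. C3 is a methylene end.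

I write down what is open. How long are the new contacts at the saddle point? How far has each bond come there? Which partner gives electrons? How high is the barrier, and where does the step end?

I go to the contacts. The optimised structure has C2-C8 at 2.35 Å and O9-C3 at 1.96 Å at the transition state. Its shape is endo, and the carbonyl group on C2 is s-trans to the reacting C2-S7 double bond. I want progress as well, so I need a measure. Bond orders are Wiberg bond orders in the IAO basis and charges are IAO charges. I take the new bonds in turn. C2-C8 has made 32% of its change in bond order at the transition state, and O9-C3 has made 45% of its change in bond order. Now the bond orders themselves. The bond order of C2-C8 at the transition state, 0.31, is smaller than that of O9-C3, 0.44. I keep the mean in view: on average the two forming bonds stand at 39% of their change in bond order at the transition state. With it goes a synchronicity of 0.84 at the transition state. The old bonds come next. The saddle point shows a C2-S7 bond order of 1.26 at the transition state, a C8-C3 bond order of 1.44 and an S7-O9 bond order of 1.11.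

Where on the path am I? The transition state is early, and the path runs in one stage. The product carries a C2-C8 distance of 1.55 Å at the product end of the path and an O9-C3 distance of 1.41 Å.

Now the electrons. Partner B has given up 0.21 e of charge at the transition state, and partner A has taken up 0.21 e of charge at the transition state. I check the frontier orbitals too. The gap from the HOMO of partner A to the LUMO of partner B at B3LYP-D3(BJ)/def2-SVP, 7.5 eV, is larger than the gap from the HOMO of partner B to the LUMO of partner A at B3LYP-D3(BJ)/def2-SVP, 2.4 eV.

Energy is the last thing on my list. The setting, unless another is named: electronic energy, B3LYP-D3(BJ)/def2-SVP, the gas phase, with a barrier measured from the separated molecules. How high is the barrier? Level after level on the same structures (the saddle point and the minima on both sides, from B3LYP-D3(BJ)/def2-SVP), the barrier in electronic energy above the separated molecules in the gas phase reads 6.7 kcal/mol at B3LYP-D3(BJ)/def2-SVP, 15.0 kcal/mol at B3LYP-D3(BJ)/def2-TZVP, 15.9 kcal/mol at ωB97X-D/6-311+G(d,p) and 22.2 kcal/mol at ωB97X-D/def2-TZVP. I also try a continuum medium. At B3LYP-D3(BJ)/def2-SVP, in electronic energy, the SMD (solvation model based on density) continuum model of acetonitrile in place of the gas phase raises the barrier, counted from the separated molecules, by 1.8 kcal/mol. I try the second solvent. At B3LYP-D3(BJ)/def2-SVP, in electronic energy, the SMD (solvation model based on density) continuum model of toluene in place of the gas phase raises the barrier, counted from the separated molecules, by 1.1 kcal/mol. Where does the step end? The calculation closes it with a reaction energy of -43.0 kcal/mol in electronic energy between the separate, relaxed molecules of the two sides at B3LYP-D3(BJ)/def2-SVP in the gas phase. Oxidised sulfur needs a larger basis than def2-SVP. For steps of this kind the more reliable ωB97M-V/def2-TZVP puts the reaction energy about 8 kcal/mol higher than B3LYP-D3(BJ)/def2-SVP does, which would make it about -35 kcal/mol for this step. ωB97M-V/def2-TZVP also gives this step a barrier of 19.8 kcal/mol.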